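The bonds to make and break can be read straight from `[N-:7]=[N+:4]=[O:1].CC(C)OC(=O)[CH:6]=[CH2:3]>>CC(C)OC(=O)[C@H:6]1[N:7]=[N:4][O:1][CH2:3]1`.

As drawn, from left to right, this step is a 1,3-dipolar cycloaddition of nitrous oxide to an alkene.

Two bonds are new on the product side, O1-C3 and N7-C6. O1-C3 joins the oxygen end of the nitrous oxide chain to the methylene end of the alkene, and N7-C6 joins the nitrogen end of that chain to the alkene carbon bearing the ester group. O1-N4 drops to a single bond, and C3-C6 drops to a single bond. No pair of bonded atoms comes apart.

On the left stand two molecules. Nitrous oxide is a chain of three atoms, O1, N4 and N7, with a formal plus charge on N4 and a formal minus charge on N7. The alkene is isopropyl acrylate: C3 carries two hydrogens, and C6 carries one hydrogen and the isopropyl ester group.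

On the right stands one neutral molecule, a five-membered ring of O1, N4, N7, C6 and C3, with a double bond between N7 and N4. C6 has four different neighbours there, the ester group, a hydrogen, N7 and C3, and the drawing gives one mirror-image form of it.

Each reaction energy is taken between the separate, relaxed molecules of the two sides; the geometries come from B3LYP-D3(BJ)/def2-SVP and stay the same at both levels; all energies are electronic energies in the gas phase.

At B3LYP-D3(BJ)/def2-SVP this step's reaction energy is -3.8 kcal/mol; at B3LYP-D3(BJ)/def2-TZVP it is -0.3 kcal/mol: a shift of +3.5 kcal/mol.

Over 152 counted steps of this class, the median shift is +4.0 kcal/mol and eight of ten fall between +3.4 kcal/mol and +4.7 kcal/mol; this step is among those counted and lies inside that span.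

With a further step of this class in hand, its reaction energy at B3LYP-D3(BJ)/def2-SVP plus 4.0 kcal/mol stands for the one at B3LYP-D3(BJ)/def2-TZVP, with a margin of 0.7 kcal/mol (how far the span above reaches from its median); that margin is on the change of level alone.

On this step: -3.8 kcal/mol plus 4.0 kcal/mol gives 0.2 kcal/mol, where B3LYP-D3(BJ)/def2-TZVP gives -0.3 kcal/mol; the difference, 0.5 kcal/mol, is inside the margin.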